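Let us begin with what the forecaster could see: the structures, the bonds that change, the level, the medium and the question asked. Every number of the calculation stayed hidden from it. We put on the board what it had: `O=[C:8]([CH3:6])[N-:2][O:7][C:3](=O)C1OCCO1>>O=[C:8]=[N:2][CH3:6].O=[C:3](C1OCCO1)[O-:7]`.

As drawn, from left to right, this step is a Lossen rearrangement of an O-acyl hydroxamate anion to an isocyanate and a carboxylate ion.

Reading the left side, we see that C8 carries the methyl group C6 and a carbonyl oxygen. N2 bears the formal negative charge and stands between C8 and O7. O7 is joined to the carbonyl carbon C3, and C3 bears a five-membered ring with two oxygens. Going across the arrow, C6-N2 forms, C6-C8 and N2-O7 break, and C8-N2 rises to a double bond.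

The forecaster reasoned, mistakenly, that the negative charge on N2 would push electron density into the antibonding orbital of N2-O7; the donor into that orbital is the migrating C6-C8 bond. From that supposed push, it expected N2-O7 to weaken and the barrier to come down. The forecaster judged the ring on C3 to be electron-withdrawing, and it expected a reasonably good leaving group. The forecaster thought a methyl group would stabilize the bridging transition state less than an aryl group. It concluded that this would hold the barrier up.

The forecaster pictured the methyl group bridging C8 and N2, with C6-N2 still long. It reasoned that departure of the leaving group would run somewhat ahead of migration, so N2-O7 should be stretched beyond a normal single bond. The forecaster expected a central transition state, with each bond partway through its change.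

We now leave all that and take up the calculation. For the energies, unless something else is named, an energy here is an electronic energy at ωB97M-V/def2-TZVP on geometries from B3LYP-D3(BJ)/ma-def2-SVP (with p functions on hydrogen) in a conductor-like polarizable continuum model of water, and a barrier is counted from the reactant at its lowest located minimum; the geometries were optimised in that medium too. Let us compare the two sides of the arrow, where the calculation has a -27.2 kcal/mol reaction energy in electronic energy between the separate, relaxed molecules of the two sides at ωB97M-V/def2-TZVP//B3LYP-D3(BJ)/ma-def2-SVP (with p functions on hydrogen) in a conductor-like polarizable continuum model of water.

How high is the climb between them? On the geometries optimised at B3LYP-D3(BJ)/ma-def2-SVP (with p functions on hydrogen), the saddle point's and those of the minima on both sides, the barrier in electronic energy above the reactant at its lowest located minimum in a conductor-like polarizable continuum model of water comes to 26.0 kcal/mol at B3LYP-D3(BJ)/ma-def2-SVP (with p functions on hydrogen), 29.0 kcal/mol at M06-2X/def2-TZVP, 27.4 kcal/mol at PBE0-D3(BJ)/def2-TZVP, 27.7 kcal/mol at ωB97X-D/def2-TZVP and 28.1 kcal/mol at ωB97M-V/def2-TZVP. The blind forecast of 24.0 kcal/mol for the barrier in electronic energy above the reactant at its lowest located minimum at ωB97M-V/def2-TZVP//B3LYP-D3(BJ)/ma-def2-SVP (with p functions on hydrogen) in a conductor-like polarizable continuum model of water lies 4.1 kcal/mol under the calculated value.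

We go to the saddle point next. The optimised structure has a single imaginary frequency of 542i cm-1, and the path runs in one stage. Of the stretching of the three forming and breaking bonds in the imaginary mode, N2-O7 makes up 46%.

Let us follow the forming bond along the path, where the computed structures have a C6-N2 distance of 1.43 Å at the product end of the path and a C6-N2 distance of 2.02 Å at the transition state. The forecast of 2.05 Å for C6-N2 is 0.03 Å longer than the calculated value and counts as a hit.

Now the bond to the departing oxygen, with an N2-O7 distance of 1.46 Å at the reactant end of the path and an N2-O7 distance of 2.20 Å at the transition state. The forecast of 1.85 Å for N2-O7 is 0.35 Å shorter than the calculated value.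

The third bond on our list has a C6-C8 distance of 1.52 Å at the reactant end of the path and a C6-C8 distance of 1.71 Å at the transition state.

We want electrons on the board as well. Here bond orders are Wiberg bond orders in the IAO basis and charges are IAO charges, at B3LYP-D3(BJ)/ma-def2-SVP (with p functions on hydrogen). For the departing oxygen we write down a charge of -0.27 e on O7 at the reactant end of the path and a charge of -0.57 e on O7 at the transition state. Its neighbour across the breaking bond has a charge of -0.41 e on N2 at the reactant end of the path and a charge of -0.29 e on N2 at the transition state.

Let us turn to the bonds at the saddle point. The bond order of N2-O7 at the transition state, 0.22, is smaller than that of C6-C8, 0.59, and the new bond stands at a bond order of 0.34 for C6-N2 at the transition state.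

How far has each bond come? C6-N2 has covered 32% of the way to its product bond order, and C6-C8 has covered 40% of the way to its product bond order. N2-O7 has covered 75% of the way to its product bond order. The three forming and breaking bonds have made 49% of their change in bond order on average.

The blind forecast that the transition state would be central holds: the transition state is central.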